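`C[C:4](C)=[N+:3]=[N-:1].C/[CH:6]=[CH:7]/C=O>>C[C:4]1(C)[N:3]=[N:1][C@H:7](C=O)[C@H:6]1C`

`C[C:4](C)=[N+:3]=[N-:1].C/[CH:6]=[CH:7]/C>>C[C:4]1(C)[N:3]=[N:1][C@H:7](C)[C@H:6]1C`

One class holds both reactions shown: taken from left to right as drawn, either one is a 1,3-dipolar cycloaddition of a diazo compound to an alkene.

The left-hand side of both the formyl member and the methyl member holds the same diazo compound, in which C4 carries two methyl groups and is joined to N3, with N1 at the end of the chain; N3 bears a positive and N1 a negative formal charge. Beside it stands an alkene with the double bond C6-C7, and C6 carries a methyl group. The right-hand side of each member is one neutral molecule with a ring of five atoms: C4, N3, N1, C7 and C6. Two bonds are new in this ring: C4-C6 forms, and N1-C7 forms. C4-N3 drops to a single bond, and C6-C7 drops to a single bond. These atoms stay linked, and no connection between two atoms is gone. The one group that is changed is the substituent on C7: a formyl group in the formyl member, a methyl group in the methyl member. On the left-hand side it sits on C7 as an alkene carbon. On the right-hand side it sits on C7 as a ring carbon bonded to N1. On either side, then, it stands on an atom whose bonds change.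

What is compared throughout is the electronic reaction energy in the gas phase; both reaction energies are defined alike: the difference between the separate, relaxed molecules of the two sides, with the left-hand side subtracted; at neither level is a structure relaxed again: reactants and products stand as optimised at B3LYP-D3(BJ)/def2-SVP; reaction energies are ranked with their signs, the more negative being the lower, and not ranked at 1.0 kcal/mol or less apart.

At B3LYP-D3(BJ)/def2-SVP the formyl member shows a reaction energy of -29.8 kcal/mol, the methyl member one of -35.2 kcal/mol; the difference comes to 5.4 kcal/mol, and the lower value belongs to the methyl member.

The formyl member has a reaction energy of -25.0 kcal/mol at B3LYP-D3(BJ)/def2-TZVP, the methyl member one of -31.3 kcal/mol; the methyl member's reaction energy is the lower of the two, by 6.3 kcal/mol.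

The methyl member's reaction energy less the formyl member's equals the energy of an exchange on paper, in which the methyl member's reaction runs forwards and the formyl member's backwards.

The step from B3LYP-D3(BJ)/def2-SVP to B3LYP-D3(BJ)/def2-TZVP changes the reaction energy of the formyl member by +4.8 kcal/mol and that of the methyl member by +3.9 kcal/mol; the difference between the two changes by 0.9 kcal/mol, from -5.4 kcal/mol to -6.3 kcal/mol.

For 132 pairs from 150 reactions of the class, the median shift of a reaction energy is 4.3 kcal/mol in size, the median change of a difference 0.6 kcal/mol; eight in ten differences change by 1.1 kcal/mol or less; ranking is possible at B3LYP-D3(BJ)/def2-SVP for 92 pairs: at B3LYP-D3(BJ)/def2-TZVP the ranking comes out the same in 80, opposite in none, too close to call in 12; this pair is part of that count.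

If the pair is a new one of this class, the difference at B3LYP-D3(BJ)/def2-SVP is kept as the estimate at B3LYP-D3(BJ)/def2-TZVP, with 1.1 kcal/mol either way covering eight cases out of ten; the ranking is kept in 80 of 92 ranked pairs; the 0.6 kcal/mol of a difference compares with 4.3 kcal/mol for a reaction energy on its own: at least double; the accuracy of either level is not what these counts test.

This pair: a change of 0.9 kcal/mol in the difference, within the 1.1 kcal/mol that covers eight pairs in ten; at B3LYP-D3(BJ)/def2-SVP as at B3LYP-D3(BJ)/def2-TZVP, the lower reaction energy belongs to the methyl member.

How often such an estimate holds was counted on some computed cases of the class; for further cases it may hold less often.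

The reaction energies are better taken from ωB97M-V/def2-TZVP, which on the same geometries gives -37.7 kcal/mol for the formyl member and -42.9 kcal/mol for the methyl member.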